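`C/[CH:5]=[CH:3]\[NH2:9].C/[CH:1]=[N:4]\N`

The question: what barrier does this step have in two kinds of calculation on one set of geometries, and what allowance does that leave for a next step of its kind? As drawn, a methyl group sits on C5 and the amino nitrogen N9 on C3, while C1 bears a methyl group and N4 an amino group, in the reaction `C/[CH:5]=[CH:3]\[NH2:9].C/[CH:1]=[N:4]\N>>[H]/[N:9]=[CH:3]/[CH:5](C)[CH:1](C)[NH:4]N`. A class here gathers steps in which the same bonds change; in this step a carbon-carbon bond forms, a hydrogen-nitrogen bond forms, a hydrogen-nitrogen bond breaks, a carbon-nitrogen single bond becomes a double bond, a carbon-carbon double bond becomes a single bond and a carbon-nitrogen double bond becomes a single bond; its fellow members are steps that start from two molecules, from a public data set, recomputed here. The sorting looks at the changing bonds and at which of them share an atom, at nothing beyond in the molecules; the members hold up to 10 non-hydrogen atoms. The enamine has its double bond between C3 and C5, and H9 is bonded to N9. The hydrazone of acetaldehyde has its double bond between C1 and N4. C1-C5 forms and joins the two molecules through carbon. N9-H9 breaks, and N4-H9 forms on the nitrogen of the hydrazone. C3-C5 drops to a single bond, N9-C3 rises to a double bond, and C1-N4 drops to a single bond. At the saddle point the reacting atoms C1, C5, C3, N9, H9 and N4 form a ring of six atoms. The product is an open chain with a new imine at its end: N9 now bears one hydrogen, C5 bears C1 in addition to its methyl group, and N4 bears the former H9 beside its amino group. Gas phase, electronic energies, barriers from the separated molecules; the geometries come from B3LYP-D3(BJ)/def2-SVP. +7.4 kcal/mol: by so much this step's barrier moves from B3LYP-D3(BJ)/def2-SVP, 21.2 kcal/mol, to ωB97M-V/def2-TZVP, 28.6 kcal/mol. The class's own record, 34 steps computed alike: a median move of +8.2 kcal/mol, eight of ten from +6.6 kcal/mol to +9.2 kcal/mol: this step lies inside that span. The barrier at ωB97M-V/def2-TZVP of a next step computed alike is estimated by its barrier at B3LYP-D3(BJ)/def2-SVP with the class's median added, give or take 1.6 kcal/mol: eight of ten or more of the counted steps lay inside. Taken as it is, this step's barrier at B3LYP-D3(BJ)/def2-SVP misses the one at ωB97M-V/def2-TZVP by 7.4 kcal/mol; with the median added it reads 29.4 kcal/mol and misses by 0.8 kcal/mol: within the allowance. This step belongs to the 34 steps counted.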